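In `C[C:8](=[O:9])[O:3][CH2:6][CH2:1]CC#N>>C[C:8]([OH:9])=[O:3].N#CC[CH:1]=[CH2:6]`, H1-O9 is the bond to be made, and H1-C1 and C6-O3 are the bonds to be broken.

As drawn, from left to right, this step is an ester pyrolysis (syn elimination of an acid from a carboxylic or carbonic ester).

Which molecules stand on the two sides? On the left stands one molecule, the acetate ester `CC(=O)OCCCC#N`. On the right stand two, acetic acid `CC(=O)O` and the unsaturated nitrile `C=CCC#N`.

What sits at the reacting atoms? C8 carries a methyl group and the two oxygens O3 and O9. O3 links C8 to C6, a methylene carbon. C6 is bonded to C1, which carries H1, another hydrogen and a cyanomethyl group.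

What do these atoms look like on the product side? The former H1 sits on O9, the hydroxyl oxygen of the acid. C8-O9 drops to a single bond, and O3-C8 rises to a double bond. C1-C6 rises to a double bond, and C6 is the terminal methylene of the nitrile.

A reaction energy is the difference between the separate, relaxed molecules of the two sides; the comparison is of electronic energies in the gas phase; the geometries come from B3LYP-D3(BJ)/def2-SVP and stay the same at both levels. The reaction energy of this step is 17.4 kcal/mol at B3LYP/def2-SVP, 22.5 kcal/mol at B3LYP-D3(BJ)/def2-SVP: the reaction energy shifts by +5.1 kcal/mol. Among the 220 steps counted for this class, the shift has a median of +4.8 kcal/mol, eight of ten from +3.9 kcal/mol to +6.5 kcal/mol; among those counted, this step lies inside that span. Given a further step of the class, add 4.8 kcal/mol to the value at B3LYP/def2-SVP, and the result estimates that step's reaction energy at B3LYP-D3(BJ)/def2-SVP, usually to within 1.7 kcal/mol, that span's farthest reach from its median; it is the shift's spread that the margin measures: how near either level comes to the true value is another matter. Worked on this step, 17.4 kcal/mol plus 4.8 kcal/mol makes 22.2 kcal/mol, where B3LYP-D3(BJ)/def2-SVP gives 22.5 kcal/mol; the difference, 0.3 kcal/mol, is inside the margin.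

How often such an estimate holds was counted on some computed cases of the class; for further cases it may hold less often.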